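Let's start with the groups, and you can read them straight off the drawing: `C[N-:1][N+:9]#[C:2]C(F)(F)F.COC(=O)[CH:7]=[CH2:4]>>COC(=O)[C@H:7]1[N:1](C)[N:9]=[C:2](C(F)(F)F)[CH2:4]1`. What hangs on N1? A methyl group, and N1 carries the formal negative charge. Its neighbour N9 carries the formal positive charge and has no substituent of its own. N9 is joined by a triple bond to C2, and C2 bears the trifluoromethyl group. So the left-hand molecule holds a chain of three atoms, N1, N9 and C2, with a methyl group at one end and a trifluoromethyl group at the other. Now the alkene. C7 bears the methyl ester group and one hydrogen, and C4 is the methylene end, with two hydrogens.

Which atoms are joined in the product? Follow the labels. C2 is bonded to C4 and N1 is bonded to C7, so two new bonds form in this step, C2-C4 and N1-C7. You can count round the product: C7, N1, N9, C2, C4 and back to C7 make a ring of five atoms. What becomes of the multiple bonds? C4-C7 drops to a single bond, and C2-N9 drops to a double bond. The formal charges on N1 and N9 are gone from the product as drawn. Does either substituent take part? The trifluoromethyl group stays on C2, the ester group stays on C7 and the methyl group stays on N1, and none of them carries a bond that changes. Note the orientation too: the carbon bearing the ester group binds the nitrogen end of the chain, and the methylene end binds the carbon end. C7 is a stereocentre in the product: it carries hydrogen, the ester group, N1 and C4. And the saddle point of this step? There the reacting atoms form a ring of five atoms, and the ester carbonyl group is s-trans to the reacting C4-C7 double bond.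

No structure was relaxed in a solvent: each number there rests on single points at the gas-phase geometries and is set against the gas phase; energies are electronic, at B3LYP-D3(BJ)/def2-SVP, the barrier counted from the complex of the two partners; 0.5 kcal/mol or less counts as about the same. In the calculation this step has a barrier of 4.7 kcal/mol in the gas phase. In the conductor-like model acetonitrile lowers the barrier by 0.6 kcal/mol and toluene lowers it by 0.3 kcal/mol: the second counts as about the same as in the gas phase. In SMD acetonitrile lowers the barrier by 0.4 kcal/mol and toluene lowers it by 0.2 kcal/mol: both count as about the same as in the gas phase. For each solvent the two continuum models, the conductor-like one and SMD, give barriers within 0.5 kcal/mol of each other. Charges are IAO charges. The labelled atoms are N1, N9 and C2 of the three-atom chain and C4 and C7 of the alkene, where C2-C4 and N1-C7 form, C4-C7 drops to a single bond and C2-N9 drops to a double bond. Signs aside, the labelled atoms bear 0.16 e less charge at the transition state than at the reactant end of the path. In every 100 of the 7,221 steps computed alike whose labelled atoms bear over 0.10 e less charge, signs aside, at the transition state, acetonitrile in the conductor-like model lowers the barrier in 31, raises it in 32 and leaves it about the same in 37: this step belongs to the 31 with the lower barrier; in SMD acetonitrile leaves this step's barrier about the same.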